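In `C1C[C:8](=[O+:6][O-:4])C1.CC(C)(CC#N)[SH:7]>>CC(C)(CC#N)[S:7][C:8]1([O:6][OH:4])CCC1`, the molecule on the left holds a four-membered carbon ring, and C8, one of its members, carries O6 through a double bond, with two methylene groups of the ring as its other neighbours. The step drawn here, read from left to right, is an addition of the S-H bond of a single thiol molecule across a carbonyl oxide, computed in the gas phase. In that molecule O6 bears a formal positive charge and the terminal O4 a formal negative charge, and a single bond joins these two oxygens. The thiol partner has S7 bonded to H7 and to a carbon that carries two methyl groups and a methylene group, and that methylene group ends in the cyano group. On the product side the two molecules have become one, drawn as `CC(C)(CC#N)[S:7][C:8]1([O:6][OH:4])CCC1`. The new bond C8-S7 forms between the thiol sulfur and the ring carbon, and the new bond O4-H7 forms at the terminal oxygen. The S7-H7 bond breaks, and H7 passes from S7 to O4. C8-O6 drops to a single bond. C8 now carries four single bonds, to S7, to O6 and to its two ring neighbours. O6, O4 and H7 make up a hydroperoxy group on C8, and the product as drawn has no formal charges. A reaction energy is the difference between the separate, relaxed molecules of the two sides; the energies are electronic, in the gas phase; the geometries come from B3LYP-D3(BJ)/def2-SVP and stay the same at both levels. This step's reaction energy is -48.6 kcal/mol at B3LYP-D3(BJ)/def2-SVP and -41.5 kcal/mol at B3LYP-D3(BJ)/def2-TZVP: a shift of +7.1 kcal/mol. Within the class, over 92 counted steps, the shift has a median of +6.0 kcal/mol, eight of ten from +5.2 kcal/mol to +7.4 kcal/mol; this step is among those counted and lies inside that span. On a further step of the class, the class's rule gives that step's reaction energy at B3LYP-D3(BJ)/def2-TZVP as the one at B3LYP-D3(BJ)/def2-SVP plus 6.0 kcal/mol, give or take 1.4 kcal/mol, as far as that span reaches from the median; what the margin covers is the shift's spread among the counted steps, not the error of either level. For this step the rule yields -48.6 kcal/mol plus 6.0 kcal/mol, that is -42.6 kcal/mol; the value computed at B3LYP-D3(BJ)/def2-TZVP is -41.5 kcal/mol; the difference, 1.1 kcal/mol, is inside the margin; if the 6.0 kcal/mol is left out, the gap comes to 7.1 kcal/mol.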